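Study note, reading the drawing first: `C1CC1[N+:5](=[CH2:6])[O-:1].C/[CH:9]=[N:3]/C>>C[C@H:9]1[CH2:6][N:5](C2CC2)[O:1][N:3]1C`. On the nitrone `[CH2:6]=[N+:5]([O-:1])C1CC1`, N5 carries a cyclopropyl group and the positive charge, O1 carries the negative charge, and C6 is a methylene end, double-bonded to N5. On the imine `C/[CH:9]=[N:3]/C`, C9 bears a methyl group and one hydrogen, and N3, double-bonded to C9, bears a methyl group of its own. The step drawn here, read from left to right, is a 1,3-dipolar cycloaddition of a nitrone to an imine. This way round is one of two ways in which these two partners could add; calculation alone does not settle which way such partners take in an experiment. Drawn this way round, the methylene end C6 joins C9 and the oxygen O1 joins N3: the new bonds are C6-C9 and O1-N3. C6-N5 drops to a single bond, and C9-N3 drops to a single bond. The transition state is exo, with the methyl group on C9 pointing away from N5, and there the reacting atoms form a ring of five atoms. The product `C[C@H:9]1[CH2:6][N:5](C2CC2)[O:1][N:3]1C` holds a new five-membered ring in which O1 links N5 to N3 and C6 links N5 to C9. N5 and O1 bear no formal charge in it, and C9 is a stereocentre. Both barriers are electronic energies in the gas phase, counted from the separated molecules, on geometries from B3LYP-D3(BJ)/def2-SVP. At B3LYP-D3(BJ)/def2-SVP this step's barrier is 24.5 kcal/mol, at ωB97M-V/def2-TZVP 30.3 kcal/mol: a move by +5.8 kcal/mol. Among the 65 steps of its class computed alike the median move is +3.3 kcal/mol; between +2.1 kcal/mol and +4.5 kcal/mol lie eight of ten: this step lies over the upper end of that span. Take the barrier at B3LYP-D3(BJ)/def2-SVP of a next step computed alike and add the median of its class; the barrier at ωB97M-V/def2-TZVP should lie within 1.2 kcal/mol of that: in eight of ten cases or more a counted step stayed within the allowance. The bare distance between this step's two barriers is 5.8 kcal/mol; the sum with the median is 27.8 kcal/mol, 2.5 kcal/mol the distance left: outside the allowance. This step is not among the 65 steps counted.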